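A: The forecaster saw the drawn structures and the bonds that change, and it saw no number from the calculation. It had this reaction in front of it: `F[C:5]1=[C:8](c2ccncc2)[O:3][C:4](=[O:7])[C:9]1=[O:1]>>[O+:7]#[C-:4].F[C:5]([C:8](c1ccncc1)=[O:3])=[C:9]=[O:1]`

B: Start with the drawing. What is the reactant?

A: The reactant is a five-membered ring. O3 joins C8 to C4, C4 carries O7, and C9 carries O1. C5 carries the fluorine, and C8 carries the pyridine ring. Both O3-C4 and C4-C9 break, so C4 leaves with O7 as carbon monoxide. O3-C8 rises to a double bond, C9-C5 rises to a double bond, C4-O7 rises to a triple bond, and C5-C8 drops to a single bond.

B: So what kind of step do we have?

A: As drawn, from left to right, this step is a loss of carbon monoxide from a furan-2,3-dione to an alpha-oxoketene.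

B: What did the forecaster make of its energy?

A: The forecaster reasoned that relief of the two adjacent carbonyls would help the step. It argued that a carbon-carbon bond and a carbon-oxygen bond would both have to break with little compensation at the transition state. It concluded that the step would cost energy overall and that the barrier would reflect this.

B: And the two breaking bonds?

A: The forecaster expected C4-C9 to stretch further than O3-C4. It reasoned that the new ketene would form mainly by C9 acquiring its cumulated double bonds. It also thought that carbon-carbon cleavage would be the harder event. The ring oxygen could keep partial bonding to C4 for longer, to the forecaster.

B: What overall shape of transition state would that give?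

A: The forecaster judged that both bonds would be roughly midway between bonded and separated. It concluded that the transition state would be central despite the energy cost.

B: Now the calculation. What are its terms?

A: What follows is electronic energy at ωB97M-V/def2-TZVP on geometries from B3LYP-D3(BJ)/def2-SVP in the gas phase, with each barrier counted from the minimum at the reactant end of the path, wherever nothing else is named.

B: Does the height of the climb depend on the method?

A: With the saddle point and the minima on both sides kept as optimised at B3LYP-D3(BJ)/def2-SVP, the barrier in electronic energy above the minimum at the reactant end of the path in the gas phase comes to 35.1 kcal/mol at B3LYP-D3(BJ)/def2-SVP, 34.3 kcal/mol at ωB97X-D/6-311+G(d,p), 39.4 kcal/mol at ωB97X-D/def2-SVP, 35.7 kcal/mol at ωB97X-D/def2-TZVP and 32.7 kcal/mol at ωB97M-V/def2-TZVP. The blind forecast of 33.0 kcal/mol for the barrier in electronic energy above the minimum at the reactant end of the path at ωB97M-V/def2-TZVP//B3LYP-D3(BJ)/def2-SVP in the gas phase turned out 0.3 kcal/mol too high, which counts as a hit.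

B: What does the whole step cost?

A: The calculation gives a 20.9 kcal/mol reaction energy at ωB97M-V/def2-TZVP//B3LYP-D3(BJ)/def2-SVP in the gas phase, in electronic energy, between the minima at the two ends of the path.

B: What sort of path connects the two ends?

A: The path runs in one stage. The saddle point carries a single imaginary frequency of 152i cm-1. O3-C4 makes up 28% of the stretching of the two breaking bonds in the imaginary mode, and C4-C9 makes up 72% of the stretching of the two breaking bonds in the imaginary mode.

B: Take the carbon-oxygen bond. What are its lengths?

A: The optimised structures have O3-C4 at 1.39 Å at the reactant end of the path and O3-C4 at 2.25 Å at the transition state. The forecast of 1.85 Å for O3-C4 turned out 0.40 Å too short.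

B: And the carbon-carbon bond?

A: Here the geometries give C4-C9 at 1.56 Å at the reactant end of the path and C4-C9 at 2.23 Å at the transition state. The forecast of 2.05 Å for C4-C9 turned out 0.18 Å too short.

B: What describes the bonding beyond the distances?

A: The bond orders are of Wiberg's kind, in the IAO basis and the charges are IAO charges, at B3LYP-D3(BJ)/def2-SVP. The two breaking bonds have a bond order of 0.15 for O3-C4 at the transition state and a bond order of 0.25 for C4-C9. In the fragment that stays, the calculation has a bond order of 1.64 for O3-C8, a bond order of 1.43 for C9-C5 and a bond order of 1.14 for C5-C8. The departing carbon monoxide has a bond order of 2.46 for C4-O7, and the ketene end has a bond order of 2.03 for C9-O1.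

B: What happens to the charges on the atoms around the departing carbon?

A: The ring oxygen appears as O3 with a charge of -0.31 e at the reactant end of the path and O3 with a charge of -0.42 e at the transition state. The departing carbon appears as C4 with a charge of 0.47 e at the reactant end of the path and C4 with a charge of 0.24 e at the transition state. Its carbon neighbour appears as C9 with a charge of 0.27 e at the reactant end of the path and C9 with a charge of 0.42 e at the transition state.

B: How far along the path are the two breaking bonds?

A: O3-C4 stands at 86% of its change in bond order, and C4-C9 stands at 72% of its change in bond order. On average the two breaking bonds stand at 79% of their change in bond order. The calculation also yields a synchronicity of 0.91 at the transition state. Along the path C4-C9 lags behind O3-C4. The forecast that C4-C9 would stretch further, with the ring oxygen keeping partial bonding to C4 for longer, does not hold. On the position of the saddle point, the blind forecast that the transition state would be central does not hold: the saddle point is late.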